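`CS[C:1](=[S:2])[O:7][CH2:3][CH2:5]N(C)C(C)=O>>CS[C:1]([SH:2])=[O:7].CC(=O)N(C)[CH:5]=[CH2:3]`

`CS[C:1](=[S:2])[O:7][CH2:3][CH2:5]c1ncco1>>CS[C:1]([SH:2])=[O:7].c1coc([CH:5]=[CH2:3])n1`

One class holds both reactions shown: taken from left to right as drawn, either one is a Chugaev elimination.

The same frame stands in the acetyl(methyl)amino member and in the oxazol-2-yl member: a methylsulfanyl group on the thiocarbonyl carbon C1, with S2 double-bonded to C1, O7 single-bonded to C1, and a chain of two carbons on O7, C3 and then C5. That single molecule forms the left-hand side of each reaction, with C5 bearing H5 and the varied group. The right-hand side of each holds two molecules: one containing C1, S2, O7 and H5, identical in both reactions, and an alkene containing C5 and C3. Between the two sides, H5-S2 forms, H5-C5 breaks and C3-O7 breaks. C5-C3 rises to a double bond, O7-C1 rises to a double bond, and C1-S2 drops to a single bond. The one group changed is the substituent on C5. In the acetyl(methyl)amino member, a nitrogen bearing a methyl and an acetyl group is bonded to C5. In the oxazol-2-yl member, a five-membered ring is bonded to C5 through the ring carbon between its nitrogen and its oxygen. On both sides of each reaction, the group stands directly on C5, an atom whose bonds change, and next to C3.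

Reaction energies are ranked with their signs, the more negative being the lower, and not ranked at 1.0 kcal/mol or less apart; either member's reaction energy is a difference between the separate, relaxed molecules of the two sides: right-hand side less left-hand side; neither the level nor the medium changes: each number is a reaction energy at B3LYP-D3(BJ)/def2-SVP in the gas phase; the four numbers rest on the structures optimised at B3LYP-D3(BJ)/def2-SVP, on which the harmonic frequencies are computed at the same level; in the free energies the temperature is 298.15 K and each molecule is an ideal gas at 1 atm; both reactions split one molecule into two; the entropy gained with the new free motion enters only the free energy, with a minus sign.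

Taken in electronic energy, the reaction energy is 10.3 kcal/mol in the acetyl(methyl)amino member's case and 12.8 kcal/mol in the oxazol-2-yl member's; the acetyl(methyl)amino member's reaction energy is the lower of the two, by 2.5 kcal/mol.

For the reaction energy in free energy the calculation returns -7.5 kcal/mol for the acetyl(methyl)amino member and -5.9 kcal/mol for the oxazol-2-yl member: the acetyl(methyl)amino member is lower in reaction energy by 1.6 kcal/mol.

The difference, the oxazol-2-yl member's reaction energy less the acetyl(methyl)amino member's, is what a formal exchange would cost or give: the oxazol-2-yl member's reaction forwards together with the acetyl(methyl)amino member's backwards.

Between electronic energy and free energy the shifts in reaction energy are -17.8 kcal/mol for the acetyl(methyl)amino member, -18.7 kcal/mol for the oxazol-2-yl member; the difference reads +2.5 kcal/mol in electronic energy and +1.6 kcal/mol in free energy and so changes by 0.9 kcal/mol.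

In this class, where 75 pairs of 92 reactions are counted, the median sizes are 18.4 kcal/mol for the shift of a reaction energy and 0.6 kcal/mol for the change of a difference; in eight pairs out of ten the change stays at 0.9 kcal/mol or less; ranking is possible in electronic energy for 61 pairs: in free energy the ranking comes out the same in 57, opposite in none, too close to call in 4; that count includes this pair.

For a pair of the class that was not counted, the difference in electronic energy is kept as the estimate in free energy, with 0.9 kcal/mol either way covering eight cases out of ten; in 57 of the 61 ranked pairs the lower member stays the same; the 0.6 kcal/mol of a difference compares with 18.4 kcal/mol for a reaction energy on its own: at least double; the accuracy of the harmonic treatment is not what these counts test.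

In this pair the difference changes by 0.9 kcal/mol, within the rule's 0.9 kcal/mol; the ranking is the same both times: the acetyl(methyl)amino member lies lower in electronic energy and in free energy.

How often such an estimate holds was counted on some computed cases of the class; for further cases it may hold less often.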